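Bonds to make and break in this step, labelled on the atoms: `CS/[CH:4]=[CH:1]/[CH:2]=[CH2:7].C[C:6]#[C:5]C#N>>CS[C@@H:4]1[CH:1]=[CH:2][CH2:7][C:6](C)=[C:5]1C#N`. The step drawn here, read from left to right, is a Diels-Alder reaction with an alkyne as the dienophile.

Two bonds form, C7-C6 and C4-C5, and no pair of bonded atoms comes apart anywhere in the drawing. What is lost is multiple bonding. C1-C4 drops to a single bond, and so does C7-C2. C2-C1 rises to a double bond. C6-C5 is a triple bond on the left and a double bond on the right. The left side has two molecules. One is an open-chain diene whose carbons run C4, C1, C2, C7, with a double bond at each end of the chain and a methylthio group on C4, drawn trans across C1-C4. The other is a small alkyne with a methyl group on C6 and a cyano group on C5. The right side is one molecule, a carbon ring of six atoms with two double bonds. C7-C6 joins the methylene end of the diene to the methyl-bearing alkyne carbon. C4-C5 joins the sulfur-bearing carbon to the cyano-bearing one. C4 keeps one hydrogen and is a stereocentre in the product, drawn as a single enantiomer. Neither C5 nor C6 carries a hydrogen.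

The comparison is of electronic energies in the gas phase; each reaction energy is taken between the separate, relaxed molecules of the two sides; the two levels differ in how the energy is computed, not in the structures: the geometries are those of B3LYP-D3(BJ)/def2-SVP. The reaction energy of this step is -51.3 kcal/mol at B3LYP/def2-SVP, -63.0 kcal/mol at B3LYP-D3(BJ)/def2-SVP; the shift is -11.7 kcal/mol. For this class (393 counted steps), the shift has its median at -9.3 kcal/mol; -11.8 kcal/mol to -7.0 kcal/mol holds eight of ten; not among those counted, this step lies inside that span. For a further step in this class, the estimate of the reaction energy at B3LYP-D3(BJ)/def2-SVP is the value at B3LYP/def2-SVP less 9.3 kcal/mol, usually to within 2.5 kcal/mol, as far as that span reaches from the median; the margin is on the shift between the two levels alone, not on how accurate either level is. For this step the rule yields -51.3 kcal/mol less 9.3 kcal/mol, that is -60.6 kcal/mol; the value computed at B3LYP-D3(BJ)/def2-SVP is -63.0 kcal/mol; the two values lie 2.4 kcal/mol apart, inside the margin; taken over unchanged, the value at B3LYP/def2-SVP would lie 11.7 kcal/mol from the one at B3LYP-D3(BJ)/def2-SVP.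

How often such an estimate holds was counted on some computed cases of the class; for further cases it may hold less often.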